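`c1ccc([C:1]#[N+:7][CH2-:5])cc1.FC(F)(F)[C:2]#[N:6]`

One position varies in this series, the group on C1, and four groups are tried there: phenyl, tert-butyl, 4-fluorophenyl and hydrogen. The phenyl member shows the reaction that all four share: `c1ccc([C:1]#[N+:7][CH2-:5])cc1.FC(F)(F)[C:2]#[N:6]>>FC(F)(F)[C:2]1=[N:6][CH2:5][N:7]=[C:1]1c1ccccc1`. The partner stays the same throughout, `[N:6]#[C:2]C(F)(F)F`, with its trifluoromethyl group on C2. Two new bonds form, C1-C2 and C5-N6, and no bond breaks. C2-N6, a triple bond in the partner as drawn, is a double bond in the product as drawn, and C1-N7 likewise goes from a triple to a double bond. The methylene end C5 comes to stand between the two nitrogen atoms N6 and N7, while C1 and C2 become neighbours. Each product as drawn holds a five-membered ring.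

What differs sits directly on a reacting atom: C1 carries the varied group in each of `[CH2-:5][N+:7]#[C:1]c1ccccc1`, `[CH2-:5][N+:7]#[C:1]C(C)(C)C`, `[CH2-:5][N+:7]#[C:1]c1ccc(F)cc1` and `[CH:1]#[N+:7][CH2-:5]`. As drawn, the members fall into three sets. In the phenyl and 4-fluorophenyl members, a carbon of a benzene ring is bonded to C1, and the two differ by one fluorine atom on the ring carbon opposite that bond. In the tert-butyl member, C1 is bonded to a carbon that bears three methyl groups. In the hydrogen member, C1 bears a hydrogen atom and no carbon group. The methylene end and N7 are drawn alike in all four, and so is the partner.

Three questions are open. How high is the barrier for each group on C1? Do the two members with a benzene ring stand close to each other? Which other quantity changes from member to member along with the barrier?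

For the energies, what follows is electronic energy at ωB97M-V/def2-TZVP on geometries from B3LYP-D3(BJ)/def2-SVP in the gas phase wherever nothing else is named, with each barrier counted from the separated molecules. In rising order of the barrier in electronic energy above the separated molecules at ωB97M-V/def2-TZVP//B3LYP-D3(BJ)/def2-SVP in the gas phase: the tert-butyl member, -2.8 kcal/mol, and the phenyl member, -2.0 kcal/mol, and the 4-fluorophenyl member, -1.8 kcal/mol, about the same; the hydrogen member, -0.7 kcal/mol. The series spans a range of 2.1 kcal/mol between the lowest and the highest value of the barrier in electronic energy above the separated molecules at ωB97M-V/def2-TZVP//B3LYP-D3(BJ)/def2-SVP in the gas phase in the series. Beside it stands a range of 3.3 kcal/mol between the lowest and the highest value of the barrier in electronic energy above the separated molecules at B3LYP-D3(BJ)/def2-SVP in the gas phase in the series.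

Does the reaction energy change from member to member along with the barrier? In rising order of the reaction energy in electronic energy between the separate, relaxed molecules of the two sides at ωB97M-V/def2-TZVP//B3LYP-D3(BJ)/def2-SVP in the gas phase: the tert-butyl member, -73.9 kcal/mol, and the hydrogen member, -73.7 kcal/mol, and the phenyl member, -73.4 kcal/mol, and the 4-fluorophenyl member, -73.1 kcal/mol, about the same.

The next quantities come from the structure of the saddle point itself. By bond order is meant the Wiberg bond order in the IAO basis, by charge the IAO charge, at B3LYP-D3(BJ)/def2-SVP. How far has the reaction come at the transition state? The transition state is early in all four members. The two new bonds can now be taken one at a time, each through its length. For the new bond at C1, in rising order of the length of C1-C2 at the transition state: the hydrogen member, 2.19 Å; the phenyl member, 2.26 Å, and the 4-fluorophenyl member, 2.27 Å, and the tert-butyl member, 2.27 Å, about the same. For the new bond at the methylene end, in rising order of the length of C5-N6 at the transition state: the 4-fluorophenyl member, 2.52 Å, and the phenyl member, 2.53 Å, and the tert-butyl member, 2.55 Å, about the same; the hydrogen member, 2.62 Å.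

The charges remain, beginning with the atom that bears the varied group. In rising order of the charge on C1 at the transition state: the hydrogen member, -0.12 e; the 4-fluorophenyl member, 0.00 e, and the phenyl member, 0.01 e, and the tert-butyl member, 0.02 e, about the same. What charge does the methylene carbon C5 carry in each member? The calculation has -0.16 e on C5 at the transition state of the phenyl member and -0.17 e on C5 at the transition state of the tert-butyl member. The same atom holds -0.15 e on C5 at the transition state of the 4-fluorophenyl member and -0.16 e on C5 at the transition state of the hydrogen member.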